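I start with the bonds in `CC(=O)[C@@H:5]1[CH2:2][C:4](c2ccccc2)=[N:7]1>>CC(=O)/[CH:5]=[N:7]\[C:4](c1ccccc1)=[CH2:2]`. C2-C5 breaks. That is the one bond that breaks, and I see no new pair of atoms joined anywhere. The other changes stay within bonds already present: C2-C4 rises to a double bond, N7-C5 rises to a double bond, and C4-N7 drops to a single bond. Now the ring. C5, C2, C4 and N7 make a four-membered ring. The acetyl group sits on C5, the phenyl group sits on C4, and C2 is a methylene carbon. Reading along the product, I get C2, C4, N7 and C5 as one open chain, with the phenyl group still on C4 and the acetyl group still on C5. The step drawn here, read from left to right, is a four-electron ring opening of a 1-azetine.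

So I have my questions. How far does C2-C5 stretch at the saddle point? Do the other three bonds move with it? Does either carbon of the breaking bond take up charge? How high is the climb, and where does it end?

I take the breaking bond. The ring starts with a C2-C5 distance of 1.55 Å at the reactant end of the path. The saddle point shows a C2-C5 distance of 2.15 Å at the transition state.

Distance alone leaves the other bonds open, so I turn to bond orders. Charges are IAO charges and bond orders are Wiberg bond orders in the IAO basis, at B3LYP-D3(BJ)/def2-SVP. At the saddle point I find a C2-C5 bond order of 0.51 at the transition state. In terms of progress, C2-C5 has covered 50% of the way to its product bond order. The other three bonds carry a C2-C4 bond order of 1.28, an N7-C5 bond order of 1.37 and a C4-N7 bond order of 1.48.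

Next, the two carbons that part company. C2 shows a charge of -0.29 e on C2 at the reactant end of the path, and a charge of -0.31 e on C2 at the transition state. C5 shows a charge of -0.03 e on C5 at the reactant end of the path, and a charge of -0.01 e on C5 at the transition state.

Where between ring and chain does this structure stand? The saddle point is central. Is there an intermediate between the ring and the open chain? The path runs in one stage.

Now I need the height. Barriers are counted from the minimum at the reactant end of the path; unless something else is named they are given in free energy (low modes after Grimme, 1 atm), in the gas phase, at ωB97M-V/def2-TZVP//B3LYP-D3(BJ)/def2-SVP. For this step the calculation gives a barrier in free energy (low modes after Grimme, 1 atm) above the minimum at the reactant end of the path at ωB97M-V/def2-TZVP//B3LYP-D3(BJ)/def2-SVP in the gas phase that comes to 35.5 kcal/mol.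

One question remains: where does the step end? For the open chain `C=C(/N=C\C(C)=O)c1ccccc1`, I have a 6.5 kcal/mol reaction energy in free energy (low modes after Grimme, 1 atm) between the minima at the two ends of the path at ωB97M-V/def2-TZVP//B3LYP-D3(BJ)/def2-SVP in the gas phase.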